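`CO[C:6](=[O:5])[N-:7][N+:8]#[C:2]C1CCC1>>CO[c:6]1[o:5][c:2](C2CCC2)[n:8][n:7]1`

`CO[C:6](=[O:5])[N-:7][N+:8]#[C:2]c1ccc(C(F)(F)F)cc1>>CO[c:6]1[o:5][c:2](-c2ccc(C(F)(F)F)cc2)[n:8][n:7]1`

One class holds both reactions shown: taken from left to right as drawn, either one is a ring closure of an N-acyl nitrile imine to a 1,3,4-oxadiazole.

The cyclobutyl member and the 4-(trifluoromethyl)phenyl member share one reacting chain of atoms: the carbonyl oxygen O5 on the ester carbon C6, then N7, N8 and the terminal carbon C2. On the left-hand side of each reaction stands an open-chain molecule in which C6 also carries a methoxy group, N7 bears a formal negative charge, N8 bears a formal positive charge, and N8 is triply bonded to C2. On the right-hand side stands a molecule with a five-membered ring and no formal charges. The ring runs from O5 through C2, N8, N7 and C6 back to O5. The one new bond between two atoms is C2-O5, which closes the ring, and no pair of bonded atoms comes apart. Written with localised bonds, the right-hand side differs in three other places: C6-O5 drops to a single bond, N7-C6 rises to a double bond, and the triple bond C2-N8 becomes a double bond. The group that differs between the members is attached directly to C2 on both sides, and C2 is an atom whose bonds change. The cyclobutyl member carries a cyclobutyl group there, joined through one of its ring carbons. The 4-(trifluoromethyl)phenyl member carries a phenyl ring there, with its trifluoromethyl group on the ring carbon para to the point of attachment.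

A reaction energy is, for both members, the difference between the reactant and the product, each at its lowest located minimum, left-hand side subtracted from right-hand side; which member has the lower, that is the more negative, reaction energy is said only for differences above 1.0 kcal/mol; neither the level nor the medium changes: each number is a reaction energy at B3LYP-D3(BJ)/def2-SVP in the gas phase; neither kind of energy has structures of its own: structures and harmonic frequencies are those of B3LYP-D3(BJ)/def2-SVP; free energy is meant at 298.15 K, with each molecule as an ideal gas at 1 atm.

Taken in electronic energy, the reaction energy is -21.4 kcal/mol in the cyclobutyl member's case and -24.8 kcal/mol in the 4-(trifluoromethyl)phenyl member's: a difference of 3.4 kcal/mol, and the 4-(trifluoromethyl)phenyl member lies lower.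

In free energy the reaction energy of the cyclobutyl member is -17.1 kcal/mol and that of the 4-(trifluoromethyl)phenyl member -21.0 kcal/mol; the difference comes to 3.9 kcal/mol, and the lower value belongs to the 4-(trifluoromethyl)phenyl member.

Run the 4-(trifluoromethyl)phenyl member's reaction forwards and the cyclobutyl member's backwards, on paper: the energy of that exchange is the 4-(trifluoromethyl)phenyl member's reaction energy less the cyclobutyl member's.

The shifts from electronic energy to free energy are +4.3 kcal/mol (the cyclobutyl member) and +3.8 kcal/mol (the 4-(trifluoromethyl)phenyl member); the difference between the two changes by 0.5 kcal/mol, from -3.4 kcal/mol to -3.9 kcal/mol.

Within the class (56 counted pairs from 53 reactions), the median shift of a reaction energy is 3.7 kcal/mol in size, the median change of a difference 0.3 kcal/mol; eight in ten differences change by 0.7 kcal/mol or less; a lower member is named in electronic energy in 30 pairs; in free energy that member stays lower in 29, gives way in none, and the call is too close in 1; this pair is part of that count.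

If the pair is a new one of this class, the difference in electronic energy serves as the estimate in free energy, to within 0.7 kcal/mol eight times out of ten; of the 30 ranked pairs the ranking survives in 29; the 0.3 kcal/mol of a difference compares with 3.7 kcal/mol for a reaction energy on its own: at least double; what is measured is the change of the kind of energy, not the error of the harmonic treatment.

The rule, applied to this pair, misses by 0.5 kcal/mol, within the 0.7 kcal/mol allowed; the 4-(trifluoromethyl)phenyl member stays the lower member, in electronic energy and in free energy.

How often such an estimate holds was counted on some computed cases of the class; for further cases it may hold less often.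

On the same geometries the more reliable ωB97M-V/def2-TZVP gives electronic reaction energies of -29.2 kcal/mol for the cyclobutyl member and -34.9 kcal/mol for the 4-(trifluoromethyl)phenyl member.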